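I start with what the forecaster could see. It had the drawn structures, the labels, the list of bonds that change, and the question. It had no energy, no length, no bond order. I put myself in the same seat and look at `O[C:9]([OH:7])=[C:6](O)[CH2:8]O`.

What must happen? O7 carries H7. C8 carries H8 and a hydroxyl group. Between O7 and C8 lie C9 and C6. The products are `O[C:9](=[O:7])/[C:6](O)=[CH:8]\O` and `[H][H]`. So H7-H8 forms. C8-H8 breaks. O7-H7 breaks. In the drawing C9-C6 drops to a single bond, C8-C6 rises to a double bond, and C9-O7 rises to a double bond. I count the reacting atoms around the loop: H8, C8, C6, C9, O7, H7. That is a ring of six atoms at the transition state.

Now the forecast. The forecaster pictured the two hydrogens handed to each other across the chain of heavy atoms while the double bonds shift along by one place. It reasoned that losing dihydrogen this way should be costly, because both old bonds to hydrogen would have to stretch before the new bond could pay anything back. It argued that two things should ease the cost. The forecaster thought the bond from C8 to its hydrogen would be weakened by the oxygen next to it and by the conjugation about to set in. It judged that the product would be a good place to land and that the reactant would be a high-lying tautomer. The barrier was expected to come in below that of a plain alcohol losing dihydrogen. For the geometry, the forecaster expected the hydrogen pair to be already close to each other, and it expected the oxygen-hydrogen bond to be clearly stretched. From those stretches the forecaster concluded that the transition state would be central.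

I move on to the calculation and take the geometry before the energy. I begin with the new bond. At its end stands an H7-H8 distance of 0.76 Å at the product end of the path. On the way there the optimised saddle point has an H7-H8 distance of 1.00 Å at the transition state. On this distance, the forecast of 0.98 Å for H7-H8 came out 0.02 Å too short, which counts as a hit.

Next the bond at oxygen. It starts from an O7-H7 distance of 0.97 Å at the reactant end of the path. The saddle point shows an O7-H7 distance of 1.32 Å at the transition state. The forecast of 1.35 Å for O7-H7 came out 0.03 Å too long, which counts as a hit.

The carbon side completes the ring. Here I find a C8-H8 distance of 1.11 Å at the reactant end of the path and then a C8-H8 distance of 1.53 Å at the transition state.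

How high is the climb? I need a convention before I name an energy: energies are given in electronic energy at ωB97M-V/def2-TZVP//B3LYP-D3(BJ)/def2-SVP in the gas phase, unless something else is named, and a barrier is counted from the minimum at the reactant end of the path. The computed path leads over a 47.7 kcal/mol barrier in electronic energy above the minimum at the reactant end of the path at ωB97M-V/def2-TZVP//B3LYP-D3(BJ)/def2-SVP in the gas phase. For the height, the blind forecast of 62.0 kcal/mol for the barrier in electronic energy above the minimum at the reactant end of the path at ωB97M-V/def2-TZVP//B3LYP-D3(BJ)/def2-SVP in the gas phase came out 14.3 kcal/mol too high. The far end of the path sits at a reaction energy of -4.0 kcal/mol in electronic energy between the minima at the two ends of the path at ωB97M-V/def2-TZVP//B3LYP-D3(BJ)/def2-SVP in the gas phase.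

One question is left. Where on the path does the saddle point lie? Lengths alone do not tell me, I want bond orders. A word on definitions: charges are IAO charges and bond orders are Wiberg bond orders in the IAO basis, at B3LYP-D3(BJ)/def2-SVP. For the two breaking bonds, the bond order of C8-H8 at the transition state, 0.41, and that of O7-H7, 0.40, are about the same. The new bond carries a bond order of 0.43 for H7-H8 at the transition state. Over the whole set, the three forming and breaking bonds have made 51% of their change in bond order on average. As to the place of the saddle point, the blind forecast that the transition state would be central holds: the transition state is central.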